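`C[C@@:6]1(C2OCCO2)[CH2:2][O:1][C:3]1=O>>C[C:6](C1OCCO1)=[CH2:2].O=[C:3]=[O:1]`

`C[C@@:6]1(CC#N)[CH2:2][O:1][C:3]1=O>>C[C:6](CC#N)=[CH2:2].O=[C:3]=[O:1]`

Taken from left to right as drawn, the one reaction is a loss of carbon dioxide from a beta-lactone ([2+2] cycloreversion to an alkene) and so is the other.

The 1,3-dioxolan-2-yl member and the cyanomethyl member share the same core: each left-hand side is one molecule built on a four-membered lactone ring. In ring order, its atoms are C6, C2, O1 and C3, and C3 carries the carbonyl oxygen. Each right-hand side holds two molecules, an alkene and carbon dioxide. For both members, C6-C3 breaks and C2-O1 breaks. C6-C2 rises to a double bond, and C2 is the methylene end of the alkene. O1-C3 rises to a double bond, and these two atoms belong to carbon dioxide along with the carbonyl oxygen of the left-hand side. The one group that is changed is bound to C6, an atom whose bonds change. In the 1,3-dioxolan-2-yl member it is a five-membered ring with two oxygens, attached through the carbon between those oxygens. In the cyanomethyl member it is a methylene carbon that carries a cyano group. On the right-hand side, each group is still bound to C6, now an alkene carbon.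

A difference of 1.0 kcal/mol or less is too close to call; above that, the lower reaction energy is the more negative or less positive one; neither the kind of energy nor the level changes: each number is an electronic reaction energy at B3LYP-D3(BJ)/def2-SVP; a reaction energy is, for both members, the difference between the separate, relaxed molecules of the two sides, left-hand side subtracted from right-hand side; the four numbers rest on the structures optimised in the gas phase.

The 1,3-dioxolan-2-yl member's reaction energy in the gas phase amounts to -8.1 kcal/mol, the cyanomethyl member's to -12.1 kcal/mol, so that the cyanomethyl member lies 4.0 kcal/mol lower.

In a conductor-like polarizable continuum model of toluene, -7.1 kcal/mol is computed as the reaction energy of the 1,3-dioxolan-2-yl member, -10.7 kcal/mol as that of the cyanomethyl member: the cyanomethyl member is lower in reaction energy by 3.6 kcal/mol.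

The cyanomethyl member's reaction energy less the 1,3-dioxolan-2-yl member's equals the energy of an exchange on paper, in which the cyanomethyl member's reaction runs forwards and the 1,3-dioxolan-2-yl member's backwards.

The shifts from the gas phase to the conductor-like model of toluene are +1.0 kcal/mol (the 1,3-dioxolan-2-yl member) and +1.4 kcal/mol (the cyanomethyl member); with its sign, the difference is -4.0 kcal/mol before and -3.6 kcal/mol after the change, 0.4 kcal/mol apart.

For 196 pairs from 106 reactions of the class, 0.3 kcal/mol is the median size of a difference's change, 1.4 kcal/mol that of a reaction energy's shift; in eight pairs out of ten the change is 0.5 kcal/mol or less; for the 140 pairs that can be ranked in the gas phase, the ranking in the conductor-like model of toluene is the same in 133, reversed in none and too close to call in 7; this pair was itself counted.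

If the pair is a new one of this class, take the difference in the conductor-like model of toluene to be its value in the gas phase: within 0.5 kcal/mol of that value eight times out of ten; in 133 of the 140 ranked pairs the lower member stays the same; one reaction energy alone shifts by 1.4 kcal/mol in the median, at least double the 0.3 kcal/mol of a difference; whether the continuum model is right in itself, these counts do not say.

This pair's own difference changes by 0.4 kcal/mol between the two settings, within the rule's 0.5 kcal/mol; the ranking is the same both times: the cyanomethyl member lies lower in the gas phase and in the conductor-like model of toluene.

How often such an estimate holds was counted on some computed cases of the class; for further cases it may hold less often.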